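Two bonds have to be made in `O=[C:7]=[C:3](F)F.CC(C)(C)OC[C:9]#[CH:2]>>CC(C)(C)OC[C:9]1=[CH:2][C:3](F)(F)[C:7]1=O`: C3-C2 and C7-C9. No atom leaves either partner. C3-C7, drawn double in the left-hand partner, drops to a single bond. C9-C2, drawn triple in the right-hand partner, is drawn double in the new ring. C7 carries the oxygen, and C3 carries both fluorines. C9 carries the methylene group that leads through an oxygen to the tert-butyl group, and C2 carries the one hydrogen at the alkyne end. Each of C3 and C7 thus gains one carbon neighbour, and so does each of C9 and C2. The new bonds tie C7 to C9 and C3 to C2, so C3, C7, C9 and C2 end up in one ring, with the oxygen on C7 as a carbonyl group and both fluorines on C3. The ring of the product `CC(C)(C)OCC1=CC(F)(F)C1=O` has four members.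

As drawn, from left to right, this step is a [2+2] cycloaddition of a ketene with an alkyne to a cyclobutenone.

From here on the atoms are tracked through energies and bond orders. Unless the sentence names something else, read every energy as electronic energy at B3LYP-D3(BJ)/def2-SVP in the gas phase and every barrier as measured from the complex of the two partners. Bond orders are Wiberg bond orders in the IAO basis.

Where on the way from the two partners to the ring does the transition state lie? 17% of the stretch of the path in which the bonds change lies before the transition state. A second gauge is the progress of the bonds themselves. Judged by how far the bond changes have come at the transition state, 21% on average (under 40% early, over 60% late), the transition state is early; the per cent of the stretch says where it lies on the way, which is another measure.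

How high does the path stand at that saddle point? The calculation gives a barrier of 7.6 kcal/mol at B3LYP-D3(BJ)/def2-SVP in the gas phase, in electronic energy, above the complex of the two partners. Beside it stands a barrier of 9.7 kcal/mol at ωB97M-V/def2-TZVP//B3LYP-D3(BJ)/def2-SVP in the gas phase, in electronic energy, above the complex of the two partners.

Do C7-C9 and C3-C2 change together, or does one wait for the other? Along the path C3-C2 lags behind C7-C9. Which of the two stands further along at the transition state itself? At the transition state, C7-C9 is further along than C3-C2. The path runs in two stages through a single transition state, with no minimum between them.

At which point of the stretch is C7-C9 half changed? C7-C9 is half changed at 22% of the stretch of the path in which the bonds change. The atoms to look at now are C7 and C9, with C3 and C2 beside them. At 25% of the stretch of the path in which the bonds change, the electronic energy at B3LYP-D3(BJ)/def2-SVP in the gas phase is 5.9 kcal/mol above the complex of the two partners, with C3-C2 at 2.71 Å (bond order 0.20), C7-C9 at 1.68 Å (0.62).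

And C3-C2, at which point of the stretch is that bond half changed? C3-C2 is half changed at 66% of the stretch of the path in which the bonds change. C3 and C2 are the pair to look at next, with C7 and C9 still in view. At 74% of the stretch of the path in which the bonds change, the electronic energy at B3LYP-D3(BJ)/def2-SVP in the gas phase is 7.7 kcal/mol below the complex of the two partners, with C3-C2 at 2.10 Å (bond order 0.60), C7-C9 at 1.52 Å (0.89). At 74% of that stretch the path is not yet at its end: the energy there lies 61.5 kcal/mol above the minimum at the product end of the path. The step as a whole has a -69.2 kcal/mol reaction energy at B3LYP-D3(BJ)/def2-SVP in the gas phase, in electronic energy, between the minima at the two ends of the path.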